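`C[C:1](O)=[O:3].C/[CH:7]=[CH:6]/N`

Two bonds have to be made here, C1-C6 and O3-C7. No bond breaks outright. The partners are acetic acid, `C[C:1](O)=[O:3]`, and the enamine `C/[CH:7]=[CH:6]/N`. C1 is the carbonyl carbon of the acid and O3 its carbonyl oxygen. C6 is the alkene carbon that carries the amino group, and C7 is the alkene carbon that carries the methyl group. In the drawn structures C1-O3 drops to a single bond, and C6-C7 drops to a single bond as well. The product `C[CH:7]1[O:3][C:1](C)(O)[CH:6]1N` is an oxetane, a ring of three carbons and one oxygen, with the hydroxyl group and a methyl group left on C1.

At the saddle point the reacting atoms C1, O3, C7 and C6 form a ring of four atoms. The saddle point and the minima on both sides of it were optimised at B3LYP-D3(BJ)/def2-SVP. The other two levels are single points on those geometries.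

For anyone planning with a number like this, two questions are open. How high is the barrier for closing this ring? And how far does the number depend on the level at which it is taken?

To fix the convention, energies are given in electronic energy at B3LYP-D3(BJ)/def2-SVP in the gas phase, unless something else is named, and a barrier is counted from the separated molecules.

The shifts come before the barriers themselves. According to the calculation, going from B3LYP-D3(BJ)/def2-SVP to M06-2X/def2-TZVP//B3LYP-D3(BJ)/def2-SVP, in electronic energy in the gas phase, raises the barrier, counted from the separated molecules, by 2.9 kcal/mol. For the remaining level, going from B3LYP-D3(BJ)/def2-SVP to ωB97M-V/def2-TZVP//B3LYP-D3(BJ)/def2-SVP, in electronic energy in the gas phase, raises the barrier, counted from the separated molecules, by 1.2 kcal/mol.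

Now the barriers, in the same order of levels: on the geometries optimised at B3LYP-D3(BJ)/def2-SVP, the saddle point's and those of the minima on both sides, the barrier in electronic energy above the separated molecules in the gas phase comes to 63.4 kcal/mol at B3LYP-D3(BJ)/def2-SVP, 66.3 kcal/mol at M06-2X/def2-TZVP and 64.6 kcal/mol at ωB97M-V/def2-TZVP.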